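As drawn, `c1ccc([C:8]#[N+:1][S-:3])cc1.C1CC1[C:5]#[CH:7]>>c1ccc(-[c:8]2[n:1][s:3][cH:7][c:5]2C2CC2)cc1` joins `[S-:3][N+:1]#[C:8]c1ccccc1` to the alkyne `[CH:7]#[C:5]C1CC1`. In the first of these, S3 and C8 are the two ends of a chain through N1, and C8 carries the phenyl ring. In the alkyne, C7 carries a hydrogen and C5 carries the group that varies. Two bonds form, C8-C5 and S3-C7. The product `c1ccc(-c2nscc2C2CC2)cc1` has a five-membered ring.

The one change stands on C5, an atom where a new bond forms: the cyclopropyl group in one member, the 2-thienyl group in the other, whose alkyne is `C#Cc1cccs1`. Nothing else differs between the two reactions. What has to be known? Two things: the pair of barriers, and what differs at the two transition states.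

From the structures alone, what should the change do? The forecaster reasoned that the dipole's filled orbital would meet the alkyne's empty orbital, and that a group pulling this orbital down should speed the addition. The 2-thienyl ring was thought to do this and to spread out charge developing at C5. The cyclopropyl group was thought to offer far less of this help. The forecaster expected the 2-thienyl member to have the lower barrier and guessed a size for the gap.

Unless something else is named, an energy here is an electronic energy at ωB97M-V/def2-TZVP on geometries from B3LYP-D3(BJ)/def2-SVP in the gas phase and a barrier is counted from the separated molecules. On the direction of the effect, the blind forecast that the 2-thienyl member would have the lower barrier holds: the barrier in electronic energy above the separated molecules at ωB97M-V/def2-TZVP//B3LYP-D3(BJ)/def2-SVP in the gas phase for the 2-thienyl member, 10.4 kcal/mol, is lower than that for the cyclopropyl member, 12.2 kcal/mol. The blind forecast of 2.0 kcal/mol for the gap by which the 2-thienyl member would lie below the other, both barriers taken in electronic energy above the separated molecules at ωB97M-V/def2-TZVP//B3LYP-D3(BJ)/def2-SVP in the gas phase, came out 0.2 kcal/mol too large, which counts as a hit. Set side by side, the barrier in electronic energy above the separated molecules at ωB97M-V/def2-TZVP//B3LYP-D3(BJ)/def2-SVP in the gas phase of the 2-thienyl member lies 1.8 kcal/mol below that of the cyclopropyl member.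

What do the two transition states look like at the reacting atoms? The bond orders are of Wiberg's kind, in the IAO basis and the charges are IAO charges, at B3LYP-D3(BJ)/def2-SVP. The group sits on C5. The next bond to ask about is C8-C5: C8-C5 at the transition state of the cyclopropyl member, 2.33 Å, is shorter than that bond at the transition state of the 2-thienyl member, 2.42 Å. And at the other end of the forming ring? For the sulfur end, S3-C7 at the transition state of the cyclopropyl member, 2.65 Å, is longer than that bond at the transition state of the 2-thienyl member, 2.49 Å. How evenly do the two bonds form? For one member there is an answer: S3-C7 and C8-C5 are about equally far along at the transition state of the cyclopropyl member. As for the position on the path, the transition state is early in both members.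

Which reacting atoms carry a different charge? At the sulfur end, the charge on S3 at the transition state of the 2-thienyl member, 0.08 e, is more positive than that at the transition state of the cyclopropyl member, 0.04 e. On the carbon side, the two members are about the same in the charge on C8 and the charge on C5, all at the transition state.

Where does the step end? Past the transition state, the reaction energy in electronic energy between the separate, relaxed molecules of the two sides at ωB97M-V/def2-TZVP//B3LYP-D3(BJ)/def2-SVP in the gas phase for the cyclopropyl member, -84.6 kcal/mol, and that for the 2-thienyl member, -84.8 kcal/mol, are about the same. A second pair of barriers stands beside the first: the barrier in electronic energy above the separated molecules at B3LYP-D3(BJ)/def2-SVP in the gas phase for the cyclopropyl member, 8.8 kcal/mol, is higher than that for the 2-thienyl member, 6.4 kcal/mol.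

Does the barrier go along with the C8-C5 distance at the transition state?

In this pair the lower barrier in electronic energy above the separated molecules at ωB97M-V/def2-TZVP//B3LYP-D3(BJ)/def2-SVP in the gas phase goes with the longer C8-C5 distance at the transition state.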